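We begin at the board with what the forecaster has in front of it: the drawn structures, the bonds that change and the question, with none of the calculated numbers. We write the step out as `c1(-n2c[c:6](cn2)[Cl:3])cc(ccc1)Nc1nc(c(F)cn1)NC[C@@H]1CCCN(C1)C.c1c[n-:8]cc1>>c1ccc(cc1-n1c[c:6](cn1)-[n:8]1cccc1)Nc1nc(NC[C@@H]2CCCN(C)C2)c(cn1)F.[Cl-:3]`. In kind, the step is an attack of an anionic nucleophile at a halogen-bearing aromatic carbon.

Let us read the drawing. In the substrate Cl3 sits on C6, a carbon of a five-membered ring with two adjacent nitrogens, and one of these nitrogens carries a benzene ring. In the pyrrolide the formal negative charge stands on N8, a member of another five-membered ring. C6-N8 forms and C6-Cl3 breaks, and chlorine leaves as chloride. The drawing leaves open how high the saddle point stands and how long each changing bond is there.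

The forecaster reasoned that C6 was the most electron-rich carbon of an electron-rich ring. It argued that neither ring nitrogen could take up negative charge from attack at this position. The forecaster thought the pyrrolide a poor nucleophile because its charge was delocalised. It reasoned that a bond from so weak a nucleophile to an unactivated carbon would need close approach. The forecaster assumed that ion-dipole attraction would offset part of the electronic barrier, while it expected the loss of entropy on association to add a cost back. The forecaster concluded that these items would yield a single figure for the barrier. The forecaster pictured C6-Cl3 as stretched at the saddle point, and it expected C6-N8 there to be noticeably longer than the final bond.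

Now the calculation. Counting starts at the isolated molecules, with gas-phase free energy (Grimme's treatment of low modes, 298 K, 1 atm). Behind both geometries and energies stands a neural network potential, OrbMol v2.

We note a reaction energy that comes to -31.6 kcal/mol between the separated, relaxed molecules of the two sides. For the height of the saddle point we have a 20.4 kcal/mol barrier. The blind guess of 36.0 kcal/mol for the barrier turned out 15.6 kcal/mol too high. A single starting conformer underlies the barrier.

Next we turn to the bonds. GFN2-xTB gave the Wiberg bond orders and the charges. The saddle point carries C6-Cl3 with a bond order of 0.82 at the saddle point and C6-N8 with a bond order of 0.46.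

For the bond to chlorine we write down C6-Cl3 at 1.72 Å at the reactant end and C6-Cl3 at 1.84 Å at the saddle point. The guess of 2.18 Å for C6-Cl3 proved 0.34 Å too long.

The new bond to nitrogen comes with C6-N8 of length 1.40 Å at the path's end and C6-N8 at 1.86 Å at the saddle point. The guess of 1.83 Å for C6-N8 turned out 0.03 Å too short. The potential approximates ωB97M-V/def2-TZVPD. To match DFT on similar steps, the energy of the saddle point was lowered by three tenths of a kcal/mol.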